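Take the dimethoxymethyl case as drawn, `Cl[C:1]#[N+:6][N-:2]c1ccccc1.COC(OC)[C:4]#[CH:8]>>COC(OC)[c:4]1[n:2](-c2ccccc2)[n:6][c:1](Cl)[cH:8]1`: two bonds have to be made, C1-C8 and N2-C4, and nothing has to break outright. Now look at what carries those atoms. C1 bears the chlorine and is drawn with a triple bond to N6. N6 is joined to N2, and N2 bears the phenyl group. In the alkyne, C4 is drawn with a triple bond to C8, and C8 bears a hydrogen. In the product, C1, N6, N2, C4 and C8 all belong to one five-membered ring, with C1-N6 and C8-C4 as ring bonds. At the transition state the reacting atoms form a ring of five atoms, in each of the five members.

What changes from member to member? The reactant `Cl[C:1]#[N+:6][N-:2]c1ccccc1` is common to all five, and the alkyne carries the variation, in the group on C4. C4 is itself a reacting atom, the one that takes up N2, and the varied group is bonded straight to it.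

You can sort the five groups by the atom bonded to C4. In `[CH:8]#[C:4]C(OC)OC` it is an open-chain carbon with two methoxy groups and a hydrogen. In the other four it is a ring carbon. The alkyne `[CH:8]#[C:4]c1ccco1` has a five-membered ring, with the ring oxygen bonded to the carbon that carries C4. The alkyne `[CH:8]#[C:4]c1ccncc1` has a six-membered ring, with the ring nitrogen opposite the carbon that carries C4. The alkynes `[CH:8]#[C:4]c1ccc(Cl)cc1` and `[CH:8]#[C:4]c1ccccc1F` each have a benzene ring with one halogen: in the 4-chlorophenyl member the chlorine stands opposite the carbon that carries C4, and in the 2-fluorophenyl member the fluorine stands on the ring carbon beside it.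

That leaves you with three questions. How high is the barrier in each member? Which other quantity changes from member to member alongside it? And what do the two new bonds look like at the transition state?

For everything below, energies are given in electronic energy at ωB97M-V/def2-TZVP//B3LYP-D3(BJ)/def2-SVP in the gas phase, unless something else is named, and a barrier is counted from the separated molecules. Start with the dimethoxymethyl and 2-furyl groups: the barrier in electronic energy above the separated molecules at ωB97M-V/def2-TZVP//B3LYP-D3(BJ)/def2-SVP in the gas phase for the dimethoxymethyl member, 2.9 kcal/mol, and that for the 2-furyl member, 3.7 kcal/mol, are about the same. What about the benzene ring with the chlorine? The calculation finds a barrier for the 4-chlorophenyl member of 2.7 kcal/mol in electronic energy above the separated molecules at ωB97M-V/def2-TZVP//B3LYP-D3(BJ)/def2-SVP in the gas phase. Now the 4-pyridyl and 2-fluorophenyl groups: the barrier in electronic energy above the separated molecules at ωB97M-V/def2-TZVP//B3LYP-D3(BJ)/def2-SVP in the gas phase for the 4-pyridyl member, 1.7 kcal/mol, and that for the 2-fluorophenyl member, 2.0 kcal/mol, are about the same. Put the five side by side and you get a range of 2.0 kcal/mol between the lowest and the highest value of the barrier in electronic energy above the separated molecules at ωB97M-V/def2-TZVP//B3LYP-D3(BJ)/def2-SVP in the gas phase in the series.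

Now take one quantity at a time, beginning with the reaction as a whole. Every member closes the same kind of ring, with its own group on C4. For the reaction energy, the members stand in rising order of the reaction energy in electronic energy between the separate, relaxed molecules of the two sides at ωB97M-V/def2-TZVP//B3LYP-D3(BJ)/def2-SVP in the gas phase: the dimethoxymethyl member, -118.6 kcal/mol; the 2-fluorophenyl member, -116.6 kcal/mol, and the 2-furyl member, -116.5 kcal/mol, and the 4-pyridyl member, -116.2 kcal/mol, and the 4-chlorophenyl member, -116.1 kcal/mol, about the same.

Next, a length. C4 carries the varied group, and N2-C4 is a new bond. How long is that contact at the transition state? In the optimised structures, in rising order of the length of N2-C4 at the transition state: the dimethoxymethyl member, 2.59 Å; the 2-fluorophenyl member, 2.71 Å, and the 2-furyl member, 2.71 Å, about the same; the 4-pyridyl member, 2.77 Å; the 4-chlorophenyl member, 2.81 Å.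

And the other new bond, at the end of the alkyne that bears the hydrogen? Two of the groups have a C1-C8 distance of 2.33 Å at the transition state of the dimethoxymethyl member and a C1-C8 distance of 2.34 Å at the transition state of the 2-furyl member. The remaining three have a C1-C8 distance of 2.30 Å at the transition state of the 4-chlorophenyl member, a C1-C8 distance of 2.32 Å at the transition state of the 4-pyridyl member and a C1-C8 distance of 2.35 Å at the transition state of the 2-fluorophenyl member.

Distances tell you where the atoms stand, and now you want to know how much bond is there. Here by bond order is meant the Wiberg bond order in the IAO basis, at B3LYP-D3(BJ)/def2-SVP. Where on the path does the saddle point stand? The transition state is early in all five members. Take the group with the two methoxy groups: C1-C8 stands at 15% of its change in bond order at the transition state of the dimethoxymethyl member, and N2-C4 stands at 10% of its change in bond order. Then turn to the chlorine-bearing ring: C1-C8 stands at 16% of its change in bond order at the transition state of the 4-chlorophenyl member, and N2-C4 stands at 7% of its change in bond order.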